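Take `C[C:3]1=[CH:4]C[CH:7]=[CH:6]1.CCC[CH:9]=[O:8]>>CCC[C@H:9]1[C@@H:7]2C[C@@H:4]([C:3](C)=[CH:6]2)[O:8]1`. Two bonds have to be made, C7-C9 and C4-O8, and the drawing breaks none outright. The aldehyde carbon C9 goes onto the ring carbon C7, and the aldehyde oxygen O8 goes onto the ring carbon C4. The double bonds move as well: C3-C4 drops to a single bond, C7-C6 drops to a single bond, C9-O8 drops to a single bond, and C6-C3 rises to a double bond. The product is bridged: C4 and C7 end up joined by the old methylene carbon, by C3 and C6, and by O8 and C9.

Now the one change. The methyl member has its methyl group on C3, in `C[C:3]1=[CH:4]C[CH:7]=[CH:6]1`, and the methoxycarbonyl member has its ester group on that same carbon, in `COC(=O)[C:3]1=[CH:4]C[CH:7]=[CH:6]1`. The aldehyde, `CCC[CH:9]=[O:8]`, stays as it is. C3 takes up no new partner itself. It is the direct neighbour of C4, the carbon that has to pick up O8, and C6 stands between it and C7.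

Anyone choosing which ring to make wants to know a few things. Does swapping the group shift the barrier, and which way? What happens at the new bond beside the group, and at the one across the ring? Where does the step end?

Barrier first. For the energies, the setting, unless another is named: electronic energy, ωB97M-V/def2-TZVP//B3LYP-D3(BJ)/def2-SVP, the gas phase, with a barrier measured from the separated molecules. In the calculation, from the methyl member to the methoxycarbonyl member the barrier in electronic energy above the separated molecules at ωB97M-V/def2-TZVP//B3LYP-D3(BJ)/def2-SVP in the gas phase goes down by 1.8 kcal/mol, from 22.1 kcal/mol to 20.3 kcal/mol.

Next come the two transition states themselves. Both are endo, with propyl as the reference group, and in each the reacting atoms form a ring of six atoms. To follow how far each bond has come, bond orders are Wiberg bond orders in the IAO basis, at B3LYP-D3(BJ)/def2-SVP.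

The bond to look at is C4-O8, whose carbon stands right beside C3. How far has it got in each member? The share of its change in bond order that C4-O8 has made at the transition state of the methoxycarbonyl member, 43%, is larger than that at the transition state of the methyl member, 36%. C7-C9 is the other new bond, and the mean of the pair is worth a look too. The two members are about the same in the mean share of their change in bond order that the two forming bonds have made and the share of its change in bond order that C7-C9 has made, all at the transition state.

How evenly do the two new bonds form? In the computed structures, the synchronicity at the transition state of the methoxycarbonyl member, 0.93, is larger than that at the transition state of the methyl member, 0.81. And where does the saddle point lie along the path? The transition state is central in both members.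

Then the far end of the path, the bridged products `CCC[C@@H]1O[C@H]2C[C@@H]1C=C2C` and `CCC[C@H]1O[C@@H]2C[C@H]1C=C2C(=O)OC`. The calculation has it that the reaction energy in electronic energy between the separate, relaxed molecules of the two sides at ωB97M-V/def2-TZVP//B3LYP-D3(BJ)/def2-SVP in the gas phase for the methyl member, -11.6 kcal/mol, and that for the methoxycarbonyl member, -11.4 kcal/mol, are about the same.

One last look at the barriers, this time as the geometry calculation itself has them. There, the barrier in electronic energy above the separated molecules at B3LYP-D3(BJ)/def2-SVP in the gas phase for the methyl member, 18.1 kcal/mol, and that for the methoxycarbonyl member, 17.4 kcal/mol, are about the same.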